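Groups at the reacting atoms first, straight off the drawing. In `[CH:5]#[N+:9][NH-:1]` there are three heavy atoms in a chain: C5 at one end carries a hydrogen, N1 at the other end carries a hydrogen, and N9 stands between them with nothing on it beyond those two neighbours. In `FC(F)(F)/[N:3]=[CH:6]/c1ccccc1`, N3 bears a trifluoromethyl group, and C6 bears a phenyl group and a hydrogen. The right-hand side is one molecule, `FC(F)(F)[N:3]1[CH:5]=[N:9][NH:1][C@@H:6]1c1ccccc1`. As drawn, from left to right, this step is a 1,3-dipolar cycloaddition of a nitrile imine to an imine.

Now the left-hand molecules bond by bond. The chain molecule is neutral overall but drawn with formal charges, plus on N9 and minus on N1, with a triple bond between C5 and N9 and a single bond between N9 and N1. The partner has no formal charges, and its N3 and C6 are joined by a double bond.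

On the product side two bonds are new: C5-N3 and N1-C6. As drawn, no link between two atoms is gone. N3-C6 drops to a single bond, and the link between C5 and N9 is drawn as a double bond. The product is an uncharged five-membered ring of three nitrogens and two carbons, running N3, C5, N9, N1, C6 and back to N3. C6 now has four different neighbours, N3, N1, the phenyl group and a hydrogen, and the product is drawn with one defined configuration at that centre.

The two levels differ in how the energy is computed, not in the structures: the geometries are those of B3LYP-D3(BJ)/def2-SVP; a reaction energy is the difference between the separate, relaxed molecules of the two sides; the comparison is of electronic energies in the gas phase. This step's reaction energy reads -55.8 kcal/mol at M06-2X/def2-TZVP and -58.4 kcal/mol at ωB97M-V/def2-TZVP, a shift of -2.6 kcal/mol. For this class (49 counted steps), the shift has a median of -2.6 kcal/mol, eight of ten from -3.2 kcal/mol to -1.9 kcal/mol; among those counted, this step lies inside that span. With a further step of this class in hand, the class's rule gives that step's reaction energy at ωB97M-V/def2-TZVP as the one at M06-2X/def2-TZVP less 2.6 kcal/mol; 0.7 kcal/mol is the margin (how far that span reaches from its median); that margin is on the change of level alone. Worked on this step, -55.8 kcal/mol less 2.6 kcal/mol makes -58.4 kcal/mol: the value at ωB97M-V/def2-TZVP, to the tenth.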